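The bonds to be made and broken stand in the reaction `C[C:7]1=[CH:6][S:3][C@H:1]1c1ccco1>>C/[C:7]([CH:6]=[S:3])=[CH:1]\c1ccco1`. As drawn, from left to right, this step is a four-electron ring opening of a 2H-thiete. The reactant is a four-membered ring of S3, C1, C7 and C6, with a double bond between C6 and C7 and sulfur as its one heteroatom. C1 is a stereocentre that carries one hydrogen and a furan ring, attached through the furan carbon next to the furan oxygen. C7 carries a methyl group, and C6 carries one hydrogen. The product is an open-chain unsaturated thioaldehyde. The one bond that breaks is S3-C1, and no new pair of atoms becomes bonded. S3-C6 rises to a double bond, which makes up the thioaldehyde group with C6 as its carbon. C7-C1 rises to a double bond, and C6-C7 drops to a single bond. The sulfur atom S3, bonded to two carbons in the reactant, has C6 as its one partner in the product. The alkene is drawn as one isomer, with the methyl group and the furan ring cis across C7-C1. One level serves throughout, B3LYP-D3(BJ)/def2-SVP, and the energies are electronic; a barrier is counted from the reactant at its lowest located minimum; the structures are the gas-phase ones throughout, and a solvent model is laid on them in single-point calculations. From the gas phase to a conductor-like polarizable continuum model of toluene this step's barrier goes from 13.8 kcal/mol to 12.6 kcal/mol; that makes a shift of -1.2 kcal/mol. In the class as counted, 106 steps, the median shift of the barrier is -0.6 kcal/mol; eight of ten lie between -1.1 kcal/mol and -0.1 kcal/mol; this step belongs to those counted and lies below that span. Where a further step of this class comes in, the barrier in the gas phase less 0.6 kcal/mol serves as the estimate of the one in the conductor-like model of toluene, plus or minus 0.5 kcal/mol, the span's greatest distance from the median; what the margin covers is the shift's spread among the counted steps, not a model's error; at 0.5 kcal/mol the margin is over half of the median's 0.6 kcal/mol: the rule says which way the barrier shifts rather than how far. On the present step 13.8 kcal/mol less 0.6 kcal/mol comes out at 13.2 kcal/mol; computed in the conductor-like model of toluene, the barrier is 12.6 kcal/mol; the gap, 0.6 kcal/mol, lies outside the margin; the barrier in the gas phase, left as it is, lies 1.2 kcal/mol from the value computed in the conductor-like model of toluene. On the same geometries the more reliable ωB97M-V/def2-TZVP gives this step a gas-phase barrier of 22.6 kcal/mol.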